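The methyl member: `N#CC[N:1]=[N+:4]=[N-:5].C[C:2](C)=[CH2:9]>>C[C:2]1(C)[N:1](CC#N)[N:4]=[N:5][CH2:9]1`. The acetamido member: `N#CC[N:1]=[N+:4]=[N-:5].CC(=O)N[C:2](C)=[CH2:9]>>CC(=O)N[C@@:2]1(C)[N:1](CC#N)[N:4]=[N:5][CH2:9]1`.

Taken from left to right as drawn, the one reaction is a 1,3-dipolar cycloaddition of an azide to an alkene and so is the other.

Both reactions have the same azide on the left-hand side: cyanomethyl azide, a chain of N1, N4 and N5 in which N1 carries the cyanomethyl group, N4 bears a formal plus charge and N5 a formal minus charge. Its partner on the left-hand side is in both cases a separate alkene whose double bond joins C2 to the terminal methylene carbon C9, and C2 carries one methyl group in both. The right-hand side of each reaction is one molecule with a five-membered ring, which runs C2, N1, N4, N5, C9. Two bonds form in both reactions, N1-C2 and N5-C9, and these link the two molecules of the left-hand side. N1-N4 drops to a single bond. C2-C9 drops to a single bond. No bond breaks as drawn, and the formal charges on N4 and N5 are gone from the right-hand side. The one group changed is the other substituent on C2: a methyl group in the methyl member, and in the acetamido member an acetamido group attached through its nitrogen. That group sits on C2, an atom whose bonds change: on the left-hand side this is the alkene carbon, on the right-hand side the ring carbon bonded to N1 and C9.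

Right-hand side less left-hand side, taken between the separate, relaxed molecules of the two sides: that is either member's reaction energy; reactants and products keep the structures optimised at B3LYP-D3(BJ)/def2-SVP, at whichever level their energy is computed; the reaction energies compared are electronic ones, for the gas phase; lower means further towards the negative; at 1.0 kcal/mol or less apart, two reaction energies are too close to call.

At B3LYP-D3(BJ)/def2-SVP, -30.1 kcal/mol is computed as the reaction energy of the methyl member, -32.0 kcal/mol as that of the acetamido member; the two differ by 1.9 kcal/mol, with the acetamido member the lower.

Taken at B3LYP-D3(BJ)/def2-TZVP, the reaction energy is -23.0 kcal/mol in the methyl member's case and -24.7 kcal/mol in the acetamido member's: the acetamido member is lower in reaction energy by 1.7 kcal/mol.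

The difference, the acetamido member's reaction energy less the methyl member's, is what a formal exchange would cost or give: the acetamido member's reaction forwards together with the methyl member's backwards.

Putting B3LYP-D3(BJ)/def2-TZVP in place of B3LYP-D3(BJ)/def2-SVP shifts the methyl member's reaction energy by +7.1 kcal/mol and the acetamido member's by +7.3 kcal/mol; the difference was -1.9 kcal/mol and becomes -1.7 kcal/mol: a change of 0.2 kcal/mol.

In this class, where 490 pairs of 505 reactions are counted, the median shift of a reaction energy is 6.8 kcal/mol in size, the median change of a difference 0.4 kcal/mol; eight in ten differences change by 0.9 kcal/mol or less; for the 350 pairs that can be ranked at B3LYP-D3(BJ)/def2-SVP, the ranking at B3LYP-D3(BJ)/def2-TZVP is the same in 299, reversed in 1 and too close to call in 50; this pair was itself counted.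

In the case of one more pair from this class, the difference at B3LYP-D3(BJ)/def2-SVP is kept as the estimate at B3LYP-D3(BJ)/def2-TZVP, with 0.9 kcal/mol either way covering eight cases out of ten; the lower member stays the lower in 299 of 350 pairs that can be ranked; for a single reaction energy the median shift is 6.8 kcal/mol, two times the difference's 0.4 kcal/mol or more; whether either level is right in itself, these counts do not say.

This pair's own difference changes by 0.2 kcal/mol between the two settings, within the rule's 0.9 kcal/mol; at B3LYP-D3(BJ)/def2-SVP as at B3LYP-D3(BJ)/def2-TZVP, the lower reaction energy belongs to the acetamido member.

How often such an estimate holds was counted on some computed cases of the class; for further cases it may hold less often.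

The reaction energies are better taken from ωB97M-V/def2-TZVP, which on the same geometries gives -32.7 kcal/mol for the methyl member and -35.6 kcal/mol for the acetamido member.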